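A: Take the step as drawn: `c1ccc(CSc2ncc([CH:3]=[O:5])cn2)cc1.O=[C:7]([C@@H]1CCC[N:2]1[C:4]1=[CH:6]CCCC1)[OH:1]>>O=[C:7]([C@@H]1CCC/[N+:2]1=[C:4]1\CCCC[C@@H:6]1[C@@H:3](c1cnc(SCc2ccccc2)nc1)[OH:5])[O-:1]`. On the left, C3 is the aldehyde carbon, bonded to O5 and to the nitrogen-bearing ring that carries the benzylsulfanyl group. C6 is the alkene carbon of the enamine, double-bonded to C4, and C4 bears N2 of the proline ring. That ring also carries the carboxylic acid group, with H1 on O1.

B: What must change between the two sides?

A: C3-C6 forms, O5-H1 forms and H1-O1 breaks. C4-C6 drops to a single bond, N2-C4 rises to a double bond and O5-C3 drops to a single bond. The right side has a formal positive charge on N2 and a formal negative charge on O1.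

A: The drawing shows an addition of a proline enamine to an aldehyde.

B: How high is the barrier, then? And is one number enough to say so?

A: To fix the terms: the scale is gas-phase electronic energy, and a barrier counts from the separated molecules, save where noted. Geometries and energies come from OrbMol v2, a neural network potential. This step has a barrier of 5.4 kcal/mol in electronic energy above the separated molecules. Only one starting conformer was followed.

B: That is the bare electronic energy. What stands beside it?

A: The calculation also places the saddle point at a barrier of 22.1 kcal/mol in free energy (298 K, 1 atm, low modes after Grimme) above the separated molecules. Put as a shift, the barrier, counted from the separated molecules, rises by 16.7 kcal/mol when free energy takes the place of electronic energy. Most of that rise is the price of joining two freely moving molecules into one.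

B: What is done with the low modes there?

A: Each vibration's entropy is placed between that of a harmonic oscillator and that of a free rotor, the softer vibrations nearer the rotor, while zero-point energy and enthalpy stay harmonic.

B: And the zero of the count? Is there another one?

A: There is: counted from the complex of the two partners the barrier in electronic energy is 15.5 kcal/mol higher than counted from the separated molecules. Counted that way, the step has a barrier of 20.9 kcal/mol in electronic energy above the complex of the two partners. The free-energy figure on that zero is a barrier of 21.6 kcal/mol in free energy above the complex of the two partners.

B: Where does the step lead?

A: The step has a reaction energy that comes to 5.3 kcal/mol in electronic energy between the minima at the two ends of the path (a count from the complex of the reactants, not from the separated molecules). The potential learned to reproduce ωB97M-V/def2-TZVPD energies and forces. To match DFT on steps of this kind, the energy of the saddle point was lowered by three tenths of a kcal/mol.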